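`CCC[C:8]1=[C:6](OC)[C@H:2]2CC[C@@H:7]1[C:9]2=[O:3]`

Start with the carbonyl carbon C9. It is double-bonded to O3 and joined to two ring carbons, C2 and C7. The reactant holds three bridges between C2 and C7: C9 alone, a pair of methylene carbons, and C6 with C8. C2 stands next to C6, which bears the methoxy group. C7 stands next to C8, which bears the propyl group. C6 and C8 are joined by the ring double bond, so the two substituents stand on neighbouring carbons.

The step as drawn is `CCC[C:8]1=[C:6](OC)[C@H:2]2CC[C@@H:7]1[C:9]2=[O:3]>>CCC[C:8]1=[CH:7]CC[CH:2]=[C:6]1OC.[C-:9]#[O+:3]`. As drawn, from left to right, this step is a cheletropic loss of carbon monoxide from a cyclic ketone to a diene.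

Two bonds break, C2-C9 and C7-C9, and both belong to C9. C9 leaves with O3 as carbon monoxide. In the drawn product, C2-C6 rises to a double bond, C8-C7 rises to a double bond, C9-O3 rises to a triple bond, and C6-C8 drops to a single bond. The six-membered ring of the product holds the methoxy and propyl groups on neighbouring carbons. The path has a single stage.

Energies are given in electronic energy at B3LYP-D3(BJ)/def2-SVP in the gas phase and a barrier is counted from the minimum at the reactant end of the path, unless something else is named. By bond order is meant the Wiberg bond order in the IAO basis. How long are C2-C9 and C7-C9 partway up the climb, and what bond order do they keep? 27% into the stretch of the path in which the bonds change, the electronic energy at B3LYP-D3(BJ)/def2-SVP in the gas phase stands at 25.4 kcal/mol above the minimum at the reactant end of the path; C2-C9 is 1.90 Å long (bond order 0.65), C7-C9 is 1.82 Å long (0.71).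

Where does the transition state lie? The transition state is reached at 47% of the stretch of the path in which the bonds change.

How high does the path go, counted from the bicyclic ketone `CCCC1=C(OC)[C@H]2CC[C@@H]1C2=O`? The climb comes out as a 32.8 kcal/mol barrier at B3LYP-D3(BJ)/def2-SVP in the gas phase, in electronic energy, above the minimum at the reactant end of the path. Beside it stands a 36.9 kcal/mol barrier at ωB97M-V/def2-TZVP//B3LYP-D3(BJ)/def2-SVP in the gas phase, in electronic energy, above the minimum at the reactant end of the path.

How far have the bond changes come at the transition state? Judged by how far the bond changes have come at the transition state, 55% on average (under 40% early, over 60% late), the transition state is central; the per cent of the stretch says where it lies on the way, which is another measure.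

Now to C2-C9 and C7-C9 once more, the two links that hold C9 between C2 and C7. How long are these two bonds at the next point on the path, and what bond order is left? 51% into the stretch of the path in which the bonds change, the electronic energy at B3LYP-D3(BJ)/def2-SVP in the gas phase stands at 32.6 kcal/mol above the minimum at the reactant end of the path; C2-C9 is 2.14 Å long (bond order 0.36), C7-C9 is 2.09 Å long (0.38).

At 51% of that stretch the path is not yet at its end: the energy there lies 29.0 kcal/mol above the minimum at the product end of the path. The step as a whole comes to a 3.6 kcal/mol reaction energy at B3LYP-D3(BJ)/def2-SVP in the gas phase, in electronic energy, between the minima at the two ends of the path.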